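In `COC(OC)[C@@H]1C[C@H:1]2[CH:2]=[N:3][C@:4]1(C)[N:9]=[N:6]2>>COC(OC)[C@@H]1C[CH:1]=[CH:2][N:3]=[C:4]1C.[N:6]#[N:9]`, the drawing marks no bond as made and two as broken, C4-N9 and N6-C1. The step drawn here, read from left to right, is a retro-Diels-Alder loss of dinitrogen from the bicyclic adduct of an azine and an alkene. The reactant is a bicycle with C1 and C4 as bridgeheads, joined by three bridges of two atoms each. One bridge is the azo unit, N9 doubly bonded to N6, with N9 attached to C4 and N6 attached to C1. Another is the imine unit, C2 doubly bonded to N3, with C2 attached to C1 and N3 attached to C4. The third is saturated: a methylene group on C1 and, on C4, a methine carbon carrying the dimethoxymethyl group. C1 also bears a hydrogen, and C4 a methyl group. Breaking C4-N9 and N6-C1 releases the azo bridge as dinitrogen, in which N9-N6 rises to a triple bond. The organic product is a six-membered ring containing N3. In it C1-C2 rises to a double bond, with one hydrogen on each carbon; C4-N3 rises to a double bond, with the methyl group on C4; and C2-N3 drops to a single bond. Both barriers are electronic energies in the gas phase, counted from the reactant at its lowest located minimum, on geometries from B3LYP-D3(BJ)/def2-SVP. This step's barrier reads 7.0 kcal/mol at B3LYP/def2-SVP and 7.4 kcal/mol at B3LYP-D3(BJ)/def2-SVP, a move by +0.4 kcal/mol. The class's own record, 376 steps computed alike: a median move of +0.3 kcal/mol, eight of ten from +0.1 kcal/mol to +0.6 kcal/mol: this step lies inside that span. The class's median move is small, +0.3 kcal/mol, so it is the allowance that counts; what carries over to a next step computed alike is the barrier at B3LYP/def2-SVP plus the class's median, with an allowance of 0.3 kcal/mol, as an estimate of the barrier at B3LYP-D3(BJ)/def2-SVP: in the class itself that held for eight of ten or more of the steps. Taken as it is, this step's barrier at B3LYP/def2-SVP misses the one at B3LYP-D3(BJ)/def2-SVP by 0.4 kcal/mol; with the median added the sum reads 7.3 kcal/mol and misses by 0.1 kcal/mol: within the allowance. This step is itself among the 376 steps counted.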